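Let me start with what is drawn. The six-membered ring of `COC(=O)[c:8]1nc[cH:4][n:5][n:2]1` holds three nitrogens. The ester group sits on C8, which is bonded to N2 and to a ring nitrogen with no label. C4 carries a hydrogen and is bonded to N5. N2 and N5 are bonded to each other. The partner `[CH:7]#[C:6]c1ccc(F)cc1` has a carbon-carbon triple bond: C6 carries the fluorophenyl ring and C7 carries a hydrogen. Here is the whole step: `COC(=O)[c:8]1nc[cH:4][n:5][n:2]1.Fc1ccc([C:6]#[CH:7])cc1>>COC(=O)[c:8]1nc[cH:4][c:6](-c2ccc(F)cc2)[cH:7]1.[N:5]#[N:2]`.

The step drawn here, read from left to right, is a Diels-Alder reaction of a triazine or pyridazine with an alkyne in which dinitrogen leaves in the same kinetic step. From the saddle point the path followed at this level leads down to the aromatic ring and dinitrogen and passes the bicyclic adduct's geometry without stopping at a minimum.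

I count the bonds now. C8-C7 forms. C4-C6 forms. C8-N2 breaks. N5-C4 breaks. That makes two bonds formed and two broken. So C8, with its ester group, ends up bonded to C7, the carbon with the hydrogen. C4 ends up bonded to C6, the carbon with the fluorophenyl ring. C7-C6 is a triple bond in `C#Cc1ccc(F)cc1` and a ring bond in `COC(=O)c1cc(-c2ccc(F)cc2)ccn1`. N2-N5 is a ring bond in `COC(=O)c1nccnn1` and the triple bond of `N#N`.

That settles the drawing. I fix my terms next. Here the level is B3LYP-D3(BJ)/def2-SVP in the gas phase, energies are told in electronic energy and a barrier is measured from the complex of the two partners, save where something else is named. The bond orders are of Wiberg's kind, in the IAO basis.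

Where does the transition state lie? The transition state lies at 17% of the stretch of the path in which the bonds change. I look there at the two forming bonds, C8-C7 and C4-C6, and at the two breaking ones, C8-N2 and N5-C4. 17% of the way along the stretch of the path in which the bonds change, the electronic energy at B3LYP-D3(BJ)/def2-SVP in the gas phase lies 25.5 kcal/mol above the complex of the two partners; C8-C7 measures 2.02 Å (bond order 0.42), C4-C6 measures 2.33 Å (0.26), C8-N2 measures 1.40 Å (1.18), N5-C4 measures 1.37 Å (1.30).

How high is the climb? The calculation gives a barrier of 25.5 kcal/mol in electronic energy above the complex of the two partners at B3LYP-D3(BJ)/def2-SVP in the gas phase. Beside it stands a barrier of 27.3 kcal/mol in electronic energy above the complex of the two partners at ωB97M-V/def2-TZVP//B3LYP-D3(BJ)/def2-SVP in the gas phase.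

How far have the four bonds come at the transition state? The four forming and breaking bonds have made 20% of their change in bond order at the transition state, on average: by that measure (under 40% early, over 60% late) it is early; where it lies on the way, in per cent of the stretch, is another measure.

Which has come further there, C8-C7 or N5-C4? C8-C7 is further along than N5-C4 at the transition state.

And C4-C6 against C8-N2? At the transition state, C4-C6 and C8-N2 are about equally far along.

Do the bonds change together or one after the other? Along the path C8-C7 changes before C8-N2, and along the path N5-C4 lags behind C4-C6. The path runs in two stages through a single transition state, with no minimum between them.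

I turn back to C8-N2 and N5-C4, the two bonds that break. 98% of the way along the stretch of the path in which the bonds change, the electronic energy at B3LYP-D3(BJ)/def2-SVP in the gas phase lies 59.6 kcal/mol below the complex of the two partners; C8-C7 measures 1.42 Å (bond order 1.31), C4-C6 measures 1.42 Å (1.32), C8-N2 measures 2.31 Å (0.09), N5-C4 measures 2.26 Å (0.10). From the point at 98% of that stretch the energy has 39.5 kcal/mol yet to fall to the minimum at the product end of the path. The step has a reaction energy of -99.1 kcal/mol in electronic energy between the minima at the two ends of the path at B3LYP-D3(BJ)/def2-SVP in the gas phase.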